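`Br/[CH:2]=[CH:3]/[CH:8]=[CH2:7].FC(F)[CH:6]=[O:9]`

Note to self: read the structures first. Bromine sits on C2, one end of the diene, and the other end, C7, is a bare methylene end. The difluoromethyl group sits on C6, the carbonyl carbon, and O9 is the carbonyl oxygen bonded to C6.

The step as drawn: `Br/[CH:2]=[CH:3]/[CH:8]=[CH2:7].FC(F)[CH:6]=[O:9]>>FC(F)[C@@H:6]1[C@H:2](Br)[CH:3]=[CH:8][CH2:7][O:9]1`

The step drawn here, read from left to right, is a hetero-Diels-Alder reaction of a diene with a heterodienophile.

C2-C6 and C7-O9 form, so a six-membered ring with one oxygen closes. C3-C8 rises to a double bond, while C2-C3, C8-C7 and C6-O9 each drop to a single bond.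

The forecaster reasoned that the strong carbon-oxygen double bond would make an aldehyde a poor partner for a plain diene. It expected the difluoromethyl group on C6 to pull electron density strongly and make C6 far more electrophilic. It reasoned that this main activating factor should bring the barrier well below that of a simple aldehyde. The forecaster judged the bromine on C2 roughly neutral electronically. For the reaction energy, the forecaster reasoned that three pi bonds would be traded for two sigma bonds plus a new alkene. It expected the step to be clearly downhill but less so than all-carbon cases.

Now for the saddle point. The calculated transition state is endo, with the difluoromethyl group as the reference, and its reacting atoms form a ring of six. Throughout, the level is ωB97M-V/def2-TZVP//B3LYP-D3(BJ)/def2-SVP in the gas phase, the energies are given in electronic energy and a barrier is counted from the separated molecules, unless something else is named.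

The bare number comes first: the calculation gives a barrier of 22.6 kcal/mol above the separated molecules, in electronic energy at ωB97M-V/def2-TZVP//B3LYP-D3(BJ)/def2-SVP in the gas phase. The blind forecast of 23.0 kcal/mol for the barrier in electronic energy above the separated molecules at ωB97M-V/def2-TZVP//B3LYP-D3(BJ)/def2-SVP in the gas phase came out 0.4 kcal/mol too high, which counts as a hit.

The same saddle point carries several honest numbers, so I go up the ladder one rung at a time. The next rung is a barrier of 24.8 kcal/mol above the separated molecules, in electronic energy with zero-point energy at ωB97M-V/def2-TZVP//B3LYP-D3(BJ)/def2-SVP in the gas phase.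

The enthalpy of activation is the enthalpy of the saddle point minus that of the starting molecules: electronic energy plus zero-point energy, thermal energy and the pressure-volume term. For this step, that rung is a barrier of 23.7 kcal/mol above the separated molecules, in enthalpy at ωB97M-V/def2-TZVP//B3LYP-D3(BJ)/def2-SVP in the gas phase.

Free energy comes next, and the step has a barrier of 38.5 kcal/mol above the separated molecules, in free energy (harmonic, 1 atm) at ωB97M-V/def2-TZVP//B3LYP-D3(BJ)/def2-SVP in the gas phase. A second treatment of the vibrations gives a barrier of 38.9 kcal/mol above the separated molecules, in free energy (low modes after Grimme, 1 atm) at ωB97M-V/def2-TZVP//B3LYP-D3(BJ)/def2-SVP in the gas phase. The last switch is the standard state, with a barrier of 36.6 kcal/mol above the separated molecules, in free energy (harmonic, 1 M) at ωB97M-V/def2-TZVP//B3LYP-D3(BJ)/def2-SVP in the gas phase. Both switches thrown at once leave a barrier of 37.0 kcal/mol above the separated molecules, in free energy (low modes after Grimme, 1 M) at ωB97M-V/def2-TZVP//B3LYP-D3(BJ)/def2-SVP in the gas phase.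

Now where the step leads. The path ends with a reaction energy that comes to -28.0 kcal/mol between the minima at the two ends of the path, in electronic energy at ωB97M-V/def2-TZVP//B3LYP-D3(BJ)/def2-SVP in the gas phase. A second figure is a reaction energy that comes to -26.6 kcal/mol between the minima at the two ends of the path, in electronic energy at B3LYP-D3(BJ)/def2-SVP in the gas phase. A third is a reaction energy that comes to -34.2 kcal/mol between the separate, relaxed molecules of the two sides, in electronic energy at ωB97M-V/def2-TZVP//B3LYP-D3(BJ)/def2-SVP in the gas phase. The blind forecast of -21.0 kcal/mol for the reaction energy in electronic energy between the separate, relaxed molecules of the two sides at ωB97M-V/def2-TZVP//B3LYP-D3(BJ)/def2-SVP in the gas phase came out 13.2 kcal/mol too high.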